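Student: How does this step run, and what has to happen to its bonds: `FC(F)[C:4]#[N+:6][S-:7].CO[C@H](C)[CH:3]=[O:9]>>CO[C@H](C)[C@@H:3]1[S:7][N:6]=[C:4](C(F)F)[O:9]1`?

Tutor: Start with the groups on the reacting atoms. Partner A is `FC(F)[C:4]#[N+:6][S-:7]`, which bears C4, N6 and S7, and partner B is `CO[C@H](C)[CH:3]=[O:9]`, which bears C3 and O9. In partner A, C4 carries the difluoromethyl group and a triple bond to N6, and N6 in turn holds S7; the drawing puts a formal plus charge on N6 and a formal minus charge on S7. In partner B, C3 is the carbonyl carbon, doubly bonded to O9, and the neighbouring carbon bears a methoxy group and a methyl group.

As drawn, from left to right, this step is a 1,3-dipolar cycloaddition of a nitrile sulfide to a carbonyl group.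

Two bonds form: C4-O9 and S7-C3. The product is drawn with a five-membered ring. O9-C3 drops to a single bond, and C4-N6 is drawn double in the product.

How long are the two new bonds at the transition state? The optimised structure has 2.00 Å for C4-O9 and 2.55 Å for S7-C3 at the transition state. The product has C4-O9 at 1.36 Å at the product end of the path and S7-C3 at 1.87 Å.

Bond orders are Wiberg bond orders in the IAO basis and charges are IAO charges, at B3LYP-D3(BJ)/def2-SVP. How far has each new bond come on that measure? In the calculation, C4-O9 stands at 27% of its change in bond order at the transition state, and S7-C3 stands at 38% of its change in bond order. The triple and double bonds of the two partners show C4-N6 with a bond order of 2.25 and O9-C3 with a bond order of 1.56.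

Where does that put the saddle point between reactants and product? The transition state is early, and the path has a single stage.

Which partner gives electrons? Partner A has given up 0.12 e of charge at the transition state, and partner B has taken up 0.12 e of charge at the transition state. On the orbital side, the gap from the HOMO of partner A to the LUMO of partner B at B3LYP-D3(BJ)/def2-SVP, 5.7 eV, and the gap from the HOMO of partner B to the LUMO of partner A at B3LYP-D3(BJ)/def2-SVP, 5.6 eV, are about the same.

How high is the barrier? Barriers are counted from the separated molecules; unless something else is named they are given in electronic energy, in the gas phase, at ωB97M-V/def2-TZVP//B3LYP-D3(BJ)/def2-SVP. The calculation arrives at a barrier in electronic energy above the separated molecules at ωB97M-V/def2-TZVP//B3LYP-D3(BJ)/def2-SVP in the gas phase that comes to 1.4 kcal/mol. The same saddle point also has a barrier in electronic energy above the complex of the two partners at ωB97M-V/def2-TZVP//B3LYP-D3(BJ)/def2-SVP in the gas phase that comes to 10.0 kcal/mol.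

What does it cost to bend each partner into shape? The electronic distortion energy of partner B at B3LYP-D3(BJ)/def2-SVP in the gas phase, 6.0 kcal/mol, is smaller than that of partner A, 17.8 kcal/mol. Set against that cost stands an electronic interaction energy of -24.0 kcal/mol between the two distorted partners at the transition state at B3LYP-D3(BJ)/def2-SVP in the gas phase.

And where does the step end? The path closes with a -49.1 kcal/mol reaction energy in electronic energy between the separate, relaxed molecules of the two sides at ωB97M-V/def2-TZVP//B3LYP-D3(BJ)/def2-SVP in the gas phase.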